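What could the forecaster see, and what not? It had the two drawn structures, the list of bonds that change, the method and the medium. It had no energy, no length and no bond order. I start from the same place.

The reactant is `COC(OC)[C@H:3]([CH2:1][CH:2]=[CH2:4])[CH:5]=[CH2:9]`. The product is `COC(OC)/[CH:3]=[CH:5]\[CH2:9][CH2:4][CH:2]=[CH2:1]`. I trace the chain: C4, C2, C1, C3, C5, C9. Six carbons, a double bond at each end as drawn, a single bond in the middle. C1-C3 breaks. C4-C9 forms. C4-C2 drops to a single bond and C2-C1 rises to a double bond. C5-C9 drops to a single bond and C3-C5 rises to a double bond. The dimethoxymethyl group stands on C3. The reacting atoms form a ring of six atoms at the saddle point, in the chair shape.

Now the forecast. The forecaster reasoned that the group on C3 would weaken the breaking bond a little. It thought that the same group would give a pull toward the product, where it ends on an alkene carbon. The forecaster argued that the cis alkene of the product would demand a costly placement of that group in the chair. The barrier should therefore lie only somewhat under that of an unsubstituted diene of this kind. For the geometry, the forecaster expected the breaking bond to be the more stretched of the two partial bonds, and it expected the forming bond to be the tighter one. The forecaster judged the overall change in bonding to be close to thermoneutral, so the saddle point should stand midway between the two ends.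

I go to the calculation, geometry first. The forming bond at the saddle point shows a C4-C9 distance of 2.10 Å at the transition state. On this length, the forecast of 2.05 Å for C4-C9 came out 0.05 Å too short, which counts as a hit. Next the breaking bond, for which the optimised structure has a C1-C3 distance of 2.10 Å. The forecast of 2.15 Å for C1-C3 came out 0.05 Å too long, which counts as a hit.

How far have the two bonds come? A convention is needed here: charges are IAO charges and bond orders are Wiberg bond orders in the IAO basis, at B3LYP-D3(BJ)/def2-SVP. By that count, C4-C9 has made 48% of its change in bond order at the transition state, and C1-C3 has made 53% of its change in bond order. I also note that on average the two forming and breaking bonds stand at 50% of their change in bond order. As to where the saddle point stands on the path, the blind forecast that the transition state would be central holds: the transition state is central.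

Now the energy, and again a convention comes before it: barriers are counted from the minimum at the reactant end of the path; unless something else is named they are given in electronic energy, in the gas phase, at B3LYP-D3(BJ)/def2-TZVP//B3LYP-D3(BJ)/def2-SVP. Between the two ends I find a reaction energy of -1.7 kcal/mol in electronic energy between the minima at the two ends of the path at B3LYP-D3(BJ)/def2-TZVP//B3LYP-D3(BJ)/def2-SVP in the gas phase. The climb comes out as a 30.9 kcal/mol barrier in electronic energy above the minimum at the reactant end of the path at B3LYP-D3(BJ)/def2-TZVP//B3LYP-D3(BJ)/def2-SVP in the gas phase. For that height, the blind forecast of 31.5 kcal/mol for the barrier in electronic energy above the minimum at the reactant end of the path at B3LYP-D3(BJ)/def2-TZVP//B3LYP-D3(BJ)/def2-SVP in the gas phase came out 0.6 kcal/mol too high, which counts as a hit.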